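`C=C/[CH:4]=[N+:7](/C)[O-:6].C[C:8](C)=[CH:3]C(F)F`

Two methyl groups sit on C8 of each alkene, and C3 carries one further group. In `C[C:8](C)=[CH:3]C(F)F` that group is difluoromethyl, and in `C[C:8](C)=[CH:3]C(=O)C(F)(F)F` it is trifluoroacetyl. The partner in both members is the nitrone `C=C/[CH:4]=[N+:7](/C)[O-:6]`.

The step as drawn for the difluoromethyl member is `C=C/[CH:4]=[N+:7](/C)[O-:6].C[C:8](C)=[CH:3]C(F)F>>C=C[C@@H:4]1[N:7](C)[O:6][C:8](C)(C)[C@H:3]1C(F)F`. C4-C3 forms and O6-C8 forms. C4-N7 drops to a single bond, and C3-C8 drops to a single bond. A ring of five atoms closes. The one change between the members therefore stands directly on C3, an atom that gains a bond.

What should this change do to the barrier? The forecaster reasoned that the filled orbital of the nitrone would meet the empty orbital of the alkene. The difluoromethyl group should lower that empty orbital through induction alone. The forecaster expected the trifluoroacetyl group to conjugate with the double bond through its carbonyl and to make the alkene strongly electron-poor. The forecaster concluded that the trifluoroacetyl member would have the lower barrier. It guessed a size for the gap as well.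

The level is ωB97M-V/def2-TZVP//B3LYP-D3(BJ)/def2-SVP in the gas phase, the energies are given in electronic energy and a barrier is counted from the separated molecules, unless something else is named. The blind forecast that the trifluoroacetyl member would have the lower barrier holds: the barrier in electronic energy above the separated molecules at ωB97M-V/def2-TZVP//B3LYP-D3(BJ)/def2-SVP in the gas phase for the difluoromethyl member, 12.4 kcal/mol, is higher than that for the trifluoroacetyl member, 5.2 kcal/mol. On the size of the gap, the blind forecast of 4.0 kcal/mol for the gap by which the trifluoroacetyl member would lie below the other, both barriers taken in electronic energy above the separated molecules at ωB97M-V/def2-TZVP//B3LYP-D3(BJ)/def2-SVP in the gas phase, came out 3.2 kcal/mol too small. In the calculation, the barrier in electronic energy above the separated molecules at ωB97M-V/def2-TZVP//B3LYP-D3(BJ)/def2-SVP in the gas phase of the trifluoroacetyl member lies 7.2 kcal/mol below that of the difluoromethyl member.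

What do the two transition states look like? Both are endo, and that of the trifluoroacetyl member is s-cis. By bond order is meant the Wiberg bond order in the IAO basis, by charge the IAO charge, at B3LYP-D3(BJ)/def2-SVP. The varied group stands on C3. The bond to ask about is C4-C3, beside O6-C8. In the optimised structures, O6-C8 and C4-C3 are about equally far along at the transition state of the difluoromethyl member. For the other member, at the transition state of the trifluoroacetyl member, C4-C3 is less advanced than O6-C8.

How evenly do the two forming bonds change? The synchronicity at the transition state of the trifluoroacetyl member, 0.59, is smaller than that at the transition state of the difluoromethyl member, 0.99.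

How far have they come, and where on the path do the saddle points stand? The mean share of their change in bond order that the two forming bonds have made at the transition state of the trifluoroacetyl member, 49%, is larger than that at the transition state of the difluoromethyl member, 43%. Along the path, the transition state is central in both members.

Where does the step end? For the computed ends of the two paths, the reaction energy in electronic energy between the separate, relaxed molecules of the two sides at ωB97M-V/def2-TZVP//B3LYP-D3(BJ)/def2-SVP in the gas phase for the trifluoroacetyl member, -25.8 kcal/mol, is higher than that for the difluoromethyl member, -34.5 kcal/mol.

What charges sit on the reacting atoms at the transition states? At the carbon end of the nitrone, the charge on C4 at the transition state of the difluoromethyl member, -0.03 e, is more negative than that at the transition state of the trifluoroacetyl member, 0.02 e. At its oxygen end, the charge on O6 at the transition state of the difluoromethyl member, -0.43 e, is more negative than that at the transition state of the trifluoroacetyl member, -0.36 e. On the alkene, at the atom with the varied group, the charge on C3 at the transition state of the difluoromethyl member, -0.24 e, is more positive than that at the transition state of the trifluoroacetyl member, -0.29 e. At the atom with the two methyl groups, the charge on C8 at the transition state of the difluoromethyl member, 0.12 e, is more negative than that at the transition state of the trifluoroacetyl member, 0.19 e.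

Does the charge on C8 at the transition state go along with the barrier in this pair?

In this pair the lower barrier in electronic energy above the separated molecules at ωB97M-V/def2-TZVP//B3LYP-D3(BJ)/def2-SVP in the gas phase goes with the more positive charge on C8 at the transition state.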